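Which bonds change in this step, between which atoms, and how far does its barrier depend on the calculation behind it?

The reaction as drawn is `CC(C)C[C:4](=[CH2:7])[CH2:5][S@@+:6](C)[CH2-:3]>>CC(C)C[C:4]([CH2:7][CH2:3][S:6]C)=[CH2:5]`. In the reactant, sulfur S6 carries a positive charge and three carbon substituents: a methyl group that stands outside the bond changes, the methylene carbon C3 with the negative charge, and the methylene carbon C5. C5 links S6 to C4, an alkene carbon. C4 bears an isobutyl group, whose branch point lies two bonds away from C4, and its double bond runs to the terminal methylene carbon C7. C3 and C7 each bear two hydrogens.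

As drawn, from left to right, this step is a [2,3]-sigmatropic rearrangement of an allylic sulfonium or ammonium ylide.

The reacting atoms are C3, S6, C5, C4 and C7, and at the saddle point they form a ring of five atoms. C3 and C7, the two methylene ends, stand apart in the reactant, with S6, C5 and C4 between them. C7-C3 forms, a new carbon-carbon bond. C5-S6 breaks, and C5 parts from sulfur. C7-C4 drops to a single bond, and C4-C5 rises to a double bond, which places the alkene one carbon along the chain.

The product `[CH2:5]=[C:4]([CH2:7][CH2:3][S:6]C)CC(C)C` is a neutral thioether. Its new chain runs from C4 through C7 and C3 to S6, S6 now bears C3 and the methyl group, and C5 is now the terminal methylene of the alkene, on C4 with its isobutyl group.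

Geometries from B3LYP-D3(BJ)/def2-SVP; on them electronic energies in the gas phase, barriers from the reactant at its lowest located minimum. +1.5 kcal/mol: by so much this step's barrier moves from B3LYP-D3(BJ)/def2-SVP, 2.0 kcal/mol, to B3LYP-D3(BJ)/def2-TZVP, 3.5 kcal/mol. Over 31 steps of the class, computed alike, that change has a median of +1.7 kcal/mol; its middle eight tenths run from -0.1 kcal/mol to +2.3 kcal/mol: this step lies inside that span. The barrier at B3LYP-D3(BJ)/def2-SVP with the class's median added came within 1.8 kcal/mol of the barrier at B3LYP-D3(BJ)/def2-TZVP in eight of ten or more of these steps: allow for as much on a next step of the class. For this step too the sum came within the allowance: 3.7 kcal/mol, 0.2 kcal/mol from its barrier at B3LYP-D3(BJ)/def2-TZVP; without the median added the miss is 1.5 kcal/mol; this step is one of the 31 steps counted.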